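`CCOC(C)(C)[CH:5]=[O+:2][BH-:4](C)C`

The carbonyl carbon C5 bears one hydrogen and a neighbouring carbon that carries an ethoxy group and two methyl groups, while B4, bound to the carbonyl oxygen O2, carries two methyl groups and H4, as the drawn reaction `CCOC(C)(C)[CH:5]=[O+:2][BH-:4](C)C>>CCOC(C)(C)[CH2:5][O:2][B:4](C)C` sets out. As drawn, from left to right, this step is a hydride shift from boron to carbon in the Lewis adduct of a borane and a carbonyl compound. On the left stands one molecule, `CCOC(C)(C)[CH:5]=[O+:2][BH-:4](C)C`, an aldehyde with its oxygen O2 bound to B4, drawn with a formal positive charge on O2 and a formal negative charge on B4. On the right stands one molecule as well, `CCOC(C)(C)[CH2:5][O:2][B:4](C)C`, an ether at one end and, at the other, a methylene carbon C5 joined through O2 to B4. The new bond on the product side is H4-C5, which gives C5 its second hydrogen. B4-H4 is lost. C5-O2 drops to a single bond. C5 has three neighbours on the left and four on the right, and B4 has four on the left and three on the right. The formal charges on O2 and B4 stand on the left side alone. B4 and C5 are both bound to O2 on either side of the arrow, and the bonds of H4 on the two sides end at these two neighbours of one oxygen atom. The two reaction energies told here are taken between the reactant and the product, each at its lowest located minimum, as the product side's energy less the reactant side's; the level is B3LYP-D3(BJ)/def2-SVP in the gas phase, for geometries and harmonic frequencies too; in this class one molecule becomes another. This step's reaction energy is -45.8 kcal/mol in electronic energy and -43.4 kcal/mol with zero-point energy: a correction of +2.4 kcal/mol. Every vibration keeps some energy even at absolute zero, its zero-point energy; no molecule is gained or lost here, so the correction reflects stiffer or softer vibrations, not more or fewer of them. Leaving the class aside and counting all 14,077 computed steps in which one molecule becomes another, none larger than 26 non-hydrogen atoms, the median of the corrections is 0.0 kcal/mol and four in five fall between -0.9 kcal/mol and +1.8 kcal/mol; so a step of no known class is estimated by its electronic reaction energy unchanged, with 1.8 kcal/mol as the margin. In this class by itself 253 steps are counted: a median correction of +2.6 kcal/mol, with four in five from +2.1 kcal/mol to +2.8 kcal/mol; this step's own correction lies inside that range. The finer rule puts the reaction energy with zero-point energy of a further step of the class at its electronic reaction energy plus 2.6 kcal/mol, margin 0.5 kcal/mol, as far as that range reaches from the median; both margins are on the correction between the two kinds of energy, neither on the level's own error. On this step the coarser rule adds nothing: -45.8 kcal/mol against -43.4 kcal/mol computed, 2.4 kcal/mol apart, outside the coarser rule's margin of 1.8 kcal/mol. The class's rule yields -45.8 kcal/mol plus 2.6 kcal/mol, that is -43.2 kcal/mol, and leaves 0.2 kcal/mol to the computed -43.4 kcal/mol: inside the class's margin of 0.5 kcal/mol; on this step the class's rule is the closer of the two.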